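`C[c:1]1[n:4][n:3][cH:8][n:9][n:2]1.COC(=O)O[CH:6]=[CH2:11]`

Methyl on C1, hydrogen on C8, a carbonate oxygen and a hydrogen on C6, and two hydrogens on C11 are what the reacting atoms carry in `C[c:1]1[n:4][n:3][cH:8][n:9][n:2]1.COC(=O)O[CH:6]=[CH2:11]>>COC(=O)O[C@@H:6]1[C@@:1]2(C)[N:4]=[N:3][C@H:8]([N:9]=[N:2]2)[CH2:11]1`. The step drawn here, read from left to right, is a Diels-Alder reaction of an azine with an alkene. The azine `C[c:1]1[n:4][n:3][cH:8][n:9][n:2]1` is a six-membered ring of four nitrogen atoms and two carbon atoms, with C1 and C8 opposite each other. The ring runs C1, N4, N3, C8, N9, N2 and back to C1, so C1 has N2 and N4 as neighbours, C8 has N3 and N9, and the nitrogen atoms stand in two bonded pairs, N4-N3 and N2-N9. The alkene `COC(=O)O[CH:6]=[CH2:11]` is vinyl methyl carbonate: C6 is the end of the double bond that bears oxygen, and that oxygen leads to a carbonyl carbon that also carries a methoxy group, while C11 is a methylene end. No bond of the carbonate group changes. Two bonds form, C1-C6 and C8-C11, so the methyl-bearing ring carbon joins the oxygen-bearing alkene carbon and the hydrogen-bearing ring carbon joins the methylene end. C6-C11 drops to a single bond. C1-N2, C1-N4, N3-C8 and N9-C8 each drop to a single bond, and N2-N9 and N4-N3 each rise to a double bond. The product `COC(=O)O[C@H:6]1[CH2:11][C@H:8]2[N:9]=[N:2][C@:1]1(C)[N:4]=[N:3]2` is bicyclic, with C1 and C8 as bridgeheads joined by three bridges of two atoms each: N4-N3, N2-N9 and C6-C11. C1 now bears the methyl group, N2, N4 and C6; C8 bears its hydrogen, N3, N9 and C11. On geometries from B3LYP-D3(BJ)/def2-SVP throughout: electronic energies in the gas phase, with barriers from the separated molecules. From B3LYP/def2-SVP to B3LYP-D3(BJ)/def2-SVP this step's barrier goes from 23.2 kcal/mol to 12.8 kcal/mol: by -10.4 kcal/mol. Of its class 221 steps are computed alike: for them that move has a median of -10.9 kcal/mol, and eight of ten lie between -12.2 kcal/mol and -9.5 kcal/mol: this step lies inside that span. Add the class's median to a barrier at B3LYP/def2-SVP: in eight of ten or more of these steps the sum lay within 1.4 kcal/mol of the barrier at B3LYP-D3(BJ)/def2-SVP; on a next step of the class allow for as much. On this step itself 23.2 kcal/mol with the median added gives 12.3 kcal/mol, 0.5 kcal/mol from the 12.8 kcal/mol at B3LYP-D3(BJ)/def2-SVP: within that allowance.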